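Take the drawing and look at what sits on and next to the reacting atoms: `CC(=O)c1ccc(S[C:8]([O:9][CH2:6][CH:1]=[CH2:2])=[S:4])cc1>>CC(=O)c1ccc(S[C:8](=[O:9])[S:4][CH2:2][CH:1]=[CH2:6])cc1`. The step drawn here, read from left to right, is a [3,3] rearrangement of an O-allylic thiono compound to the S-allylic thiolo compound, drawn as one step. What is the left-hand molecule? Its centre is C8, which carries three heteroatoms, one oxygen and two sulfurs. C8 has a double bond to S4, a single bond to O9 and a single bond to a further sulfur, and that sulfur bears a phenyl group with an acetyl group para to it. O9 holds the allyl chain at C6, a methylene carbon with two hydrogens. C1 carries one hydrogen and a double bond to C2, the terminal methylene. You will find no substituent on C6, C1 or C2 beyond these hydrogens. And the right-hand molecule? There C8 has its double bond to O9 and a single bond to S4, S4 holds the chain at C2, and C6 is the terminal methylene. Which bonds change between the two? S4-C2 forms and O9-C6 breaks. At the central carbon, C8-O9 rises to a double bond and S4-C8 drops to a single bond. Along the chain, C6-C1 rises to a double bond and C1-C2 drops to a single bond. What shape does the calculation give the saddle point? There the reacting atoms form a ring of six atoms, a boat. The geometries are those optimised in the gas phase, and a solvent model enters by single-point energies on them; barriers are told in electronic energy, at B3LYP-D3(BJ)/def2-SVP; every barrier is taken from the reactant at its lowest located minimum. From the gas phase to a conductor-like polarizable continuum model of toluene this step's barrier goes from 26.2 kcal/mol to 25.3 kcal/mol: the change of medium shifts the barrier by -0.9 kcal/mol. Taking the 367 counted steps of the class together, the barrier shifts by a median of -0.9 kcal/mol, in eight of ten steps by -1.3 kcal/mol to -0.3 kcal/mol; this step, itself counted, lies within that span. If a further step of this class is in question, to get the barrier in the conductor-like model of toluene, take 0.9 kcal/mol off the one in the gas phase, plus or minus 0.6 kcal/mol, the span's greatest distance from the median; the margin is as wide as the shift scatters in the class and says nothing of a model's accuracy; at 0.6 kcal/mol the margin is over half of the median's 0.9 kcal/mol: the rule says which way the barrier shifts rather than how far. For the step at hand, 26.2 kcal/mol less 0.9 kcal/mol gives 25.3 kcal/mol, the very value computed in the conductor-like model of toluene, to the tenth; the barrier in the gas phase, left as it is, lies 0.9 kcal/mol from the value computed in the conductor-like model of toluene.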